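Bonds to break in `COC(=O)C[n:8]1[n:6][n:3][c:9](C(=O)OC)[n:4]1>>COC(=O)C[N-:8][N+:4]#[C:9]C(=O)OC.[N:6]#[N:3]`: C9-N3 and N8-N6, both of them ring bonds. As drawn, from left to right, this step is a loss of dinitrogen from a 2-substituted tetrazole to a nitrile imine. The reactant `COC(=O)C[n:8]1[n:6][n:3][c:9](C(=O)OC)[n:4]1` is a five-membered ring of four nitrogens and one carbon, running N8, N6, N3, C9, N4 and back to N8. Two substituents stand on it, each carrying a methyl ester. C9, the lone ring carbon, bears its ester group directly through the carbonyl carbon. N8 bears a methylene carrying the other ester group, and N4 lies between these two substituted ring atoms. N6, N3 and N4 carry no substituent. C9-N3 and N8-N6 flank the N6-N3 unit, so cutting both releases N6 and N3 as a separate molecule, `[N:6]#[N:3]`, with N6-N3 drawn as a triple bond. What remains is the open chain `COC(=O)[C:9]#[N+:4][N-:8]CC(=O)OC`, with the ring gone and C9-N4 drawn as a triple bond. In it, N4 carries a formal positive charge and N8 a formal negative charge. C9 is now bonded to N4 and its ester group alone, and N8 to N4 and the methylene alone. On geometries from B3LYP-D3(BJ)/def2-SVP throughout: electronic energies in the gas phase, with barriers from the reactant at its lowest located minimum. At B3LYP-D3(BJ)/def2-SVP this step's barrier is 39.4 kcal/mol, at B3LYP-D3(BJ)/def2-TZVP 36.0 kcal/mol: a move by -3.4 kcal/mol. Computed alike, 274 steps of its class show a median move of -3.5 kcal/mol; the middle eight tenths reach from -3.8 kcal/mol to -3.2 kcal/mol: this step lies inside that span. For a next step computed alike, put the B3LYP-D3(BJ)/def2-TZVP barrier at the B3LYP-D3(BJ)/def2-SVP barrier plus the class's median, allowance 0.3 kcal/mol: eight of ten or more of the steps counted came within the allowance. With nothing added this step's barriers at B3LYP-D3(BJ)/def2-SVP and at B3LYP-D3(BJ)/def2-TZVP lie 3.4 kcal/mol apart; the sum with the median is 35.9 kcal/mol, 0.1 kcal/mol the distance left: within the allowance. This step belongs to the 274 steps counted.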